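The groups at the reacting atoms can be read off the reaction as drawn, `COC(=O)c1ccc([C-:3]([CH:9]=[CH2:6])[N+:4]#[C:2]C)cc1>>COC(=O)c1ccc([C:3]2=[CH:9][CH2:6][C:2](C)=[N:4]2)cc1`. C3 carries the formal negative charge and bears three partners: a benzene ring with a methyl ester group in the para position, the vinyl group made up of C9 and C6, and N4. N4 carries the formal positive charge and is joined by a triple bond to C2, which bears a methyl group. C9 bears one hydrogen, and C6 is a methylene end with two hydrogens. As drawn, from left to right, this step is a 1,5-electrocyclisation of a C-vinyl nitrile ylide. The reactant is an open-chain molecule, and its chain of C6, C9, C3, N4 and C2 has C6 and C2 as its two ends. One bond forms, C2-C6, and it joins these ends. The product, `COC(=O)c1ccc([C:3]2=[CH:9][CH2:6][C:2](C)=[N:4]2)cc1`, is a neutral molecule with a five-membered ring of four carbon atoms and one nitrogen atom. C3-C9 rises to a double bond, and C9-C6 drops to a single bond. C2-N4, triple in the reactant, is a double bond in the product. C6 now bears C2 as a new neighbour and stands as a ring methylene, and C2 now bears the methyl group, C6 and N4. The formal charges on C3 and N4 are gone. Both barriers count from the reactant at its lowest located minimum, at B3LYP-D3(BJ)/def2-SVP in the gas phase, with geometries and harmonic frequencies of that level; in this class one molecule passes through the saddle point. Zero-point energy is what a molecule's vibrations keep at absolute zero; a barrier takes in its change from starting point to saddle point. -0.4 kcal/mol: that is the correction of this step, whose barrier is 11.6 kcal/mol in electronic energy and 11.2 kcal/mol with zero-point energy. In the 73 steps counted for this class the median correction is -0.5 kcal/mol, four in five from -0.6 kcal/mol to -0.3 kcal/mol; this step's correction lies inside that range. For a further step of the class: its electronic barrier less 0.5 kcal/mol, margin 0.2 kcal/mol: enough in at least four of five counted steps. The rule's answer for this step is 11.1 kcal/mol, the calculated barrier 11.2 kcal/mol; they part by 0.1 kcal/mol: inside the margin.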